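`CO/[CH:4]=[CH:7]/[CH:8]=[CH:9]/C.C[CH:2]=[O:6]>>CO[C@@H:4]1[CH:7]=[CH:8][C@H:9](C)[O:6][C@H:2]1C`

`C/[CH:9]=[CH:8]/[CH:7]=[CH:4]/Cl.C[CH:2]=[O:6]>>C[C@H:9]1[CH:8]=[CH:7][C@@H:4](Cl)[C@H:2](C)[O:6]1`

Each of the two reactions drawn here, read from left to right, is a hetero-Diels-Alder reaction of a diene with a heterodienophile.

One group separates the two structures: the methoxy member carries a methoxy group on C4 of the diene, and the chloro member carries a chlorine atom there. Each diene is an open chain of five carbons, with double bonds at C4-C7 and C8-C9 and a methyl group on C9. The partner in each reaction is acetaldehyde, whose carbonyl unit C2-O6 serves as the heterodienophile and whose C2 bears a methyl group. Two bonds form: C4-C2 and C9-O6. No bond breaks outright. C4-C7, C8-C9 and C2-O6 each drop to a single bond, and C7-C8 rises to a double bond. The changed group stands directly on a reacting atom: C4 is one end of the diene and receives the new bond to C2. Each product is a six-membered ring of five carbons and one oxygen, running through C4, C7, C8, C9, O6 and C2, with its one double bond at C7-C8. Methyl groups sit on C2 and C9, and C4 bears the methoxy group in one product and the chlorine atom in the other.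

No lower barrier is named where the two lie within 1.0 kcal/mol; one set of geometries, from B3LYP-D3(BJ)/def2-SVP, serves both levels; either member's barrier starts from the separated molecules; the numbers compared are electronic energies in the gas phase. The members are compared by their exo transition states, and the endo ones are left out. The barriers at B3LYP/def2-SVP are 31.2 kcal/mol for the methoxy member and 27.7 kcal/mol for the chloro member, a gap of 3.5 kcal/mol with the chloro member as the lower. At B3LYP-D3(BJ)/def2-SVP the calculation gives 23.1 kcal/mol for the methoxy member and 19.4 kcal/mol for the chloro member; the gap is 3.7 kcal/mol, and the lower barrier is the chloro member's. With the change of level the methoxy member's barrier moves by -8.1 kcal/mol and the chloro member's by -8.3 kcal/mol; the gap, the chloro member's barrier less the methoxy member's, goes from -3.5 kcal/mol to -3.7 kcal/mol: a move of 0.2 kcal/mol. With 509 pairs of 516 reactions of this class counted, a gap moves by 0.3 kcal/mol in the median where a barrier moves by 7.2 kcal/mol (sizes alone), and by 0.8 kcal/mol or less in eight pairs of ten; the order that is called at B3LYP/def2-SVP, in 349 pairs, stands at B3LYP-D3(BJ)/def2-SVP in 322, is turned round in 2 and is too close to call in 25; this pair is one of those counted. If a further pair of this class is in question, the gap at B3LYP/def2-SVP stands for the gap at B3LYP-D3(BJ)/def2-SVP, give or take 0.8 kcal/mol in eight cases of ten; a single barrier is another matter: its median move, 7.2 kcal/mol, is at least twice the gap's, 0.3 kcal/mol; the 0.8 kcal/mol comes from the spread of the gaps' moves and holds nothing of the error of either level. Worked on this pair: a move of 0.2 kcal/mol, within the 0.8 kcal/mol that eight of ten keep; the pair's order holds: the chloro member has the lower barrier at B3LYP/def2-SVP and at B3LYP-D3(BJ)/def2-SVP.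

How often such an estimate holds was counted on some computed cases of the class; for further cases it may hold less often.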